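`C[C@@H:1]1[N:6]=[N:7][CH2:2][CH:3]=[C:4]1Cl>>C/[CH:1]=[C:4](\Cl)[CH:3]=[CH2:2].[N:6]#[N:7]`

`C[C@@H:1]1[N:6]=[N:7][CH2:2][CH:3]=[C:4]1c1ccoc1>>C/[CH:1]=[C:4](\c1ccoc1)[CH:3]=[CH2:2].[N:6]#[N:7]`

Read from left to right, both reactions drawn here are of one class: each is a retro-Diels-Alder loss of dinitrogen from a 3,6-dihydropyridazine to a diene.

The single change between the two structures is the group on C4: a chlorine atom in the chloro member, and a five-membered furan ring joined through one of its carbons in the 3-furyl member. Each reactant is a six-membered ring of the atoms C1, N6, N7, C2, C3 and C4, with one double bond at N7-N6 and another at C4-C3. C1 is a stereocentre bearing a methyl group and a hydrogen, and C2 is a methylene carbon. In both reactions two bonds break, C1-N6 and C2-N7, and no bond forms between atoms that were unbonded. C1-C4 and C3-C2 each rise to a double bond, C4-C3 drops to a single bond, and N7-N6 becomes a triple bond. The varied group sits on an atom that is neither end of a breaking bond: C4 is bonded to C1, one end of C1-N6, and is shared by C1-C4 and C4-C3. Each reaction gives dinitrogen, from N6 and N7, and an open-chain diene with the carbon chain C2, C3, C4, C1. This diene has a methylene end at C2, the methyl group on C1 and the varied group on the inner carbon C4.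

Either member's barrier starts from the reactant at its lowest located minimum; one set of geometries, from B3LYP-D3(BJ)/def2-SVP, serves both levels; at 1.0 kcal/mol or less a gap counts as too close to call; electronic energy and the gas phase hold for every barrier here.

The chloro member's barrier stands at 8.3 kcal/mol and the 3-furyl member's at 10.6 kcal/mol at B3LYP-D3(BJ)/def2-SVP; the gap is 2.3 kcal/mol, and the lower barrier is the chloro member's.

At B3LYP-D3(BJ)/def2-TZVP the calculation gives 6.9 kcal/mol for the chloro member and 8.9 kcal/mol for the 3-furyl member; the chloro member's is the lower by 2.0 kcal/mol.

The chloro member's barrier moves by -1.4 kcal/mol from B3LYP-D3(BJ)/def2-SVP to B3LYP-D3(BJ)/def2-TZVP, the 3-furyl member's by -1.7 kcal/mol; the gap between the two, counted as the 3-furyl member's barrier less the chloro member's, changes from +2.3 kcal/mol to +2.0 kcal/mol, by 0.3 kcal/mol.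

Over 315 counted pairs, made of 253 reactions of this class, 1.6 kcal/mol is the median size of a barrier's move and 0.3 kcal/mol that of a gap's; eight of ten gaps move by 0.7 kcal/mol or less; among the 144 pairs with a called gap at B3LYP-D3(BJ)/def2-SVP the order is the same at B3LYP-D3(BJ)/def2-TZVP for 123, the other way round for none and too close to call for 21; this pair is among those counted.

When a further pair of the class is taken up, the gap at B3LYP-D3(BJ)/def2-TZVP is estimated as the gap at B3LYP-D3(BJ)/def2-SVP, plus or minus 0.7 kcal/mol in eight cases of ten; a single barrier is another matter: its median move, 1.6 kcal/mol, is at least twice the gap's, 0.3 kcal/mol; what is counted is how the change of level carries through a pair, not the error of either level.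

Worked on this pair: a move of 0.3 kcal/mol, within the 0.7 kcal/mol that eight of ten keep; the order of the two holds, with the chloro member the lower at B3LYP-D3(BJ)/def2-SVP as at B3LYP-D3(BJ)/def2-TZVP.

How often such an estimate holds was counted on some computed cases of the class; for further cases it may hold less often.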